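`COC(OC)[C@@H:1](C)[c:3]1[n:2][o:8][c:7](=O)[o:4]1`

Which bonds have to be made and broken among C1, N2, C3, O4, C7 and O8 in `COC(OC)[C@@H:1](C)[c:3]1[n:2][o:8][c:7](=O)[o:4]1>>COC(OC)[C@@H:1](C)[N:2]=[C:3]=[O:4].O=[C:7]=[O:8]`? The step drawn here, read from left to right, is a loss of carbon dioxide from a dioxazolone to an isocyanate (the Lossen type). You make one bond, C1-N2, and you break three: C1-C3, N2-O8 and C7-O4.

Start with the reactant, `COC(OC)[C@@H:1](C)[c:3]1[n:2][o:8][c:7](=O)[o:4]1`. What is in it? A five-membered ring runs from C3 through N2, O8, C7 and O4 back to C3. That ring holds two carbons, one nitrogen and two oxygens, and its nitrogen is bonded directly to one of its oxygens. C7 lies between the two ring oxygens, O8 and O4, and carries a third oxygen outside the ring as a carbonyl group. C3 lies between N2 and O4 and carries the side chain through C1.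

What sits at C1? Four different groups: a hydrogen, a methyl group, the ring carbon C3, and a carbon bearing two methoxy groups. Of these four bonds, C1-C3 alone breaks.

Now go round the ring. N2-O8 breaks. C7-O4 breaks as well. That leaves C7 with O8 and its carbonyl oxygen, and O8-C7 rises to a double bond: this unit is the carbon dioxide, `O=C=O`.

What is new in the other product, `COC(OC)[C@@H:1](C)[N:2]=[C:3]=[O:4]`? C1 bears N2 in the place of C3, and the handedness drawn at C1 is the same on both sides. N2 has C3 as its one other neighbour. C3-O4 rises to a double bond, so C3 bears two double bonds, one to N2 and one to O4, in an open chain with no ring left.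

B3LYP-D3(BJ)/def2-SVP, gas phase, for energies, geometries and harmonic frequencies alike; in this class one molecule passes through the saddle point, and both barriers count from the reactant at its lowest located minimum. Vibrations keep half a quantum each even at absolute zero: the zero-point energy; its change on the way to the saddle point goes into the barrier. In electronic energy 37.9 kcal/mol, with zero-point energy 34.7 kcal/mol: this reaction's correction comes to -3.2 kcal/mol. 233 reactions of the class are counted: their median correction is -3.2 kcal/mol, and four of five run from -3.3 kcal/mol to -3.0 kcal/mol. A margin of 0.2 kcal/mol around the electronic barrier less 3.2 kcal/mol took in at least four in five of these reactions: keep it for a further reaction. For this reaction the median correction gives 34.7 kcal/mol, the computed barrier 34.7 kcal/mol: a gap of 0.0 kcal/mol, inside the margin.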